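We write the step on the board as `C[C:7](c1cccc([N+](=O)[O-])c1)=[CH2:1].C[C:9](=[O:8])[O:10][OH:3]>>C[C@:7]1(c2cccc([N+](=O)[O-])c2)[CH2:1][O:3]1.C[C:9]([OH:8])=[O:10]`, and we start with the bonds. C1-O3 and C7-O3 form, and H3-O8 forms. O3-H3 and O3-O10 break. C1-C7 drops to a single bond, C9-O8 drops to a single bond, and O10-C9 rises to a double bond. As drawn, from left to right, this step is an epoxidation of an alkene by a peracid (the Prilezhaev reaction). Let us read the atoms across the arrow: O3 is bonded to O10 and H3 on the left, and to C1 and C7 on the right. H3 is on O3 on the left and on O8 on the right.

Now our questions. How high is the saddle point between the separated molecules and the products? And when we say "the barrier", which number do we mean?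

We need a convention at this point: energies are given in electronic energy at ωB97M-V/def2-TZVP//B3LYP-D3(BJ)/def2-SVP in the gas phase, unless something else is named, and a barrier is counted from the separated molecules. On that footing, the calculation arrives at a 24.2 kcal/mol barrier in electronic energy above the separated molecules at ωB97M-V/def2-TZVP//B3LYP-D3(BJ)/def2-SVP in the gas phase. That is our starting number, and now we walk through the other kinds of energy for this one saddle point.

Zero-point energy is the vibrational energy that a molecule keeps in its lowest quantum state. With that term in place, the step carries a 24.0 kcal/mol barrier in electronic energy with zero-point energy above the separated molecules at ωB97M-V/def2-TZVP//B3LYP-D3(BJ)/def2-SVP in the gas phase. Going from electronic energy to electronic energy with zero-point energy at B3LYP-D3(BJ)/def2-SVP in the gas phase moves the barrier, counted from the separated molecules, by 0.2 kcal/mol, which counts as about the same.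

Enthalpy is the next kind on our list, and we write down a 24.1 kcal/mol barrier in enthalpy above the separated molecules at ωB97M-V/def2-TZVP//B3LYP-D3(BJ)/def2-SVP in the gas phase.

Now for free energy, where the board gets a 35.0 kcal/mol barrier in free energy (harmonic, 1 atm) above the separated molecules at ωB97M-V/def2-TZVP//B3LYP-D3(BJ)/def2-SVP in the gas phase. Going from electronic energy to free energy (harmonic, 1 atm) at B3LYP-D3(BJ)/def2-SVP in the gas phase raises the barrier, counted from the separated molecules, by 10.8 kcal/mol.

How do the low modes enter? Handled after Grimme, they give a 36.7 kcal/mol barrier in free energy (low modes after Grimme, 1 atm) above the separated molecules at ωB97M-V/def2-TZVP//B3LYP-D3(BJ)/def2-SVP in the gas phase.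

The last choice on our list is the standard state. With harmonic modes, the step now carries a 33.1 kcal/mol barrier in free energy (harmonic, 1 M) above the separated molecules at ωB97M-V/def2-TZVP//B3LYP-D3(BJ)/def2-SVP in the gas phase. With the low modes after Grimme, we arrive at a 34.8 kcal/mol barrier in free energy (low modes after Grimme, 1 M) above the separated molecules at ωB97M-V/def2-TZVP//B3LYP-D3(BJ)/def2-SVP in the gas phase. Going from electronic energy to free energy (low modes after Grimme, 1 M) at B3LYP-D3(BJ)/def2-SVP in the gas phase raises the barrier, counted from the separated molecules, by 10.6 kcal/mol.

Where does the step lead? The geometry level gives a reaction energy of -51.8 kcal/mol in electronic energy between the minima at the two ends of the path at B3LYP-D3(BJ)/def2-SVP in the gas phase. The single-point level gives a reaction energy of -52.3 kcal/mol in electronic energy between the minima at the two ends of the path at ωB97M-V/def2-TZVP//B3LYP-D3(BJ)/def2-SVP in the gas phase.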